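Note to self on the ring closure of `NC(C=O)CC(O)O`, starting with what the forecaster could see and what not. It had the two drawn structures, the list of bonds that change, the level and the medium. It had no energy, no distance and no bond order from the calculation.

The labelled reaction is `O[CH:7](O)CC([CH:6]=[O:5])[NH2:3]>>O[C:7]1(O)C[C@@H]([NH3+:3])[C@@H:6]1[O-:5]`. Reading it off the drawing: C7 is the carbon that carries the two hydroxyl groups and H7. C6 is the aldehyde carbon, with O5 on it. N3 is the amine nitrogen on the carbon next to C6. Three bonds are made or cut in this step. C7-H7 breaks. N3-H7 forms. C7-C6 forms, and two carbons lie between C7 and C6, so the ring that closes has four members. C6-O5 drops to a single bond. The product `[NH3+:3][C@@H]1C[C:7](O)(O)[C@H:6]1[O-:5]` is drawn with a positive formal charge on nitrogen and a negative one on O5. The reacting atoms at the transition state form a ring of five atoms.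

Now the forecast, shortened. The forecaster pictured N3 pulling H7 off as a proton while C7 attacks C6 and O5 takes up the electron pair. The forecaster reasoned that a product with separated charges and nothing around it to stabilise them should lie high above the reactant. From that it inferred that the transition state would look like the product. On the barrier, the forecaster argued that H7 on such a carbon should not be acidic and that a neutral amine would be a poor base for it. It thought that the two hydroxyl groups would do little for a developing carbanion. The forecaster judged that closing a small ring would force the proton transfer and the carbon-carbon bond formation into a compressed arrangement, so it expected a barrier beyond anything thermally accessible. On the geometry, the forecaster reasoned that the new carbon-carbon bond should already be close to its finished length. It expected the nitrogen-hydrogen distance to be stretched only moderately beyond its final value.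

Next, what the calculation gives, geometry before energy. The saddle point has lengths of 1.16 Å for N3-H7 and 2.23 Å for C7-C6 and 1.76 Å for C7-H7 at the transition state. For reference, the end points show a C7-H7 distance of 1.11 Å at the reactant end of the path, and then an N3-H7 distance of 1.06 Å at the product end of the path and a C7-C6 distance of 1.60 Å. A word on terms: by bond order is meant the Wiberg bond order in the IAO basis, by charge the IAO charge, at B3LYP-D3(BJ)/def2-SVP. For the two bonds to H7, C7-H7 stands at 78% of its change in bond order at the transition state, and N3-H7 stands at 77% of its change in bond order. For the ring bond, C7-C6 stands at 41% of its change in bond order. Over the whole set, on average the three forming and breaking bonds stand at 66% of their change in bond order. As for the course of the reaction, the path runs in one stage. The vibration that carries the molecule over the top has a single imaginary frequency of 705i cm-1; within it, C7-H7 makes up 66% of the stretching of the three forming and breaking bonds in the imaginary mode, and C7-C6 makes up 2% of the stretching of the three forming and breaking bonds in the imaginary mode.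

The charges tell where H7 stands. The calculation gives 0.09 e on H7 at the reactant end of the path and 0.25 e on H7 at the transition state.

Now the energies, with the convention stated once: what follows is electronic energy at ωB97M-V/def2-TZVP on geometries from B3LYP-D3(BJ)/def2-SVP in the gas phase wherever nothing else is named, with each barrier counted from the minimum at the reactant end of the path. The calculation gives a barrier of 73.8 kcal/mol in electronic energy above the minimum at the reactant end of the path at ωB97M-V/def2-TZVP//B3LYP-D3(BJ)/def2-SVP in the gas phase. For the overall change it gives a reaction energy of 46.3 kcal/mol in electronic energy between the minima at the two ends of the path at ωB97M-V/def2-TZVP//B3LYP-D3(BJ)/def2-SVP in the gas phase.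

Item by item, then. On the position of the transition state: the blind forecast that the transition state would be late holds: the transition state is late. On the barrier: the blind forecast of 65.0 kcal/mol for the barrier in electronic energy above the minimum at the reactant end of the path at ωB97M-V/def2-TZVP//B3LYP-D3(BJ)/def2-SVP in the gas phase came out 8.8 kcal/mol too low. On the distance from nitrogen to the moving hydrogen: the blind forecast of 1.25 Å for N3-H7 at the transition state came out 0.09 Å too long, which counts as a hit. On the ring-closing distance: the forecast of 1.90 Å for C7-C6 came out 0.33 Å too short.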